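At the reactant end of the path there are two molecules, and every question here starts from their drawn bonds: `O=C1CC[N+:4](=[CH2:5])[N-:8]1.CCO[C:1](C)=[CH2:7]>>CCO[C@:1]1(C)[N:8]2C(=O)CC[N:4]2[CH2:5][CH2:7]1`.

The step drawn here, read from left to right, is a 1,3-dipolar cycloaddition of an azomethine imine to an alkene.

The azomethine imine is a five-membered ring that holds a carbonyl group, two methylene groups and two adjacent nitrogen atoms. N4 carries the formal positive charge and a double bond to the outer methylene carbon C5. N8 carries the formal negative charge and is bonded to the carbonyl carbon. The three-atom unit of the reaction is C5, N4 and N8, with N4 in the middle. In the alkene, C1 bears an ethoxy group and a methyl group, and C7 is the methylene end of the double bond.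

Reading across the arrow, two bonds form: C5-C7 joins the methylene ends of the two partners, and N8-C1 joins the negatively charged nitrogen to the substituted alkene carbon. C5-N4 drops to a single bond, and C7-C1 drops to a single bond. The product carries two five-membered rings that share both nitrogen atoms. One of them is the old ring; the other is new, and its members are C1, N8, N4, C5 and C7. The drawing leaves open how high the path climbs, where its summit lies and in what order the two new bonds take shape.

The setting, unless another is named: electronic energy, B3LYP-D3(BJ)/def2-SVP, the gas phase, with a barrier measured from the complex of the two partners. The transition state computed for this step is the exo one; the endo one lies lower in energy. Endo and exo go by the alkene's methyl group here, and not by its ether group. Bond orders are Wiberg bond orders in the IAO basis and charges are IAO charges.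

The atoms to look at along the way are C5 and C7 in one pair and N8 and C1 in the other. The point at 4% of the stretch of the path in which the bonds change has an electronic energy at B3LYP-D3(BJ)/def2-SVP in the gas phase of 5.2 kcal/mol above the complex of the two partners, with 2.58 Å for C5-C7 (bond order 0.09), 2.75 Å for N8-C1 (0.04).

Where does the transition state lie? The transition state is reached at 32% of the stretch of the path in which the bonds change. The climb to it comes out as a barrier of 11.6 kcal/mol at B3LYP-D3(BJ)/def2-SVP in the gas phase, in electronic energy, above the complex of the two partners. Beside it stands a barrier of 16.0 kcal/mol at ωB97M-V/def2-TZVP//B3LYP-D3(BJ)/def2-SVP in the gas phase, in electronic energy, above the complex of the two partners.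

What do the distances C5-C7 and N8-C1 look like at that saddle point? The point at 32% of the stretch of the path in which the bonds change has an electronic energy at B3LYP-D3(BJ)/def2-SVP in the gas phase of 11.6 kcal/mol above the complex of the two partners, with 2.08 Å for C5-C7 (bond order 0.46), 2.53 Å for N8-C1 (0.16). Which of these two bonds has come further there? C5-C7 is further along than N8-C1 at the transition state. How far have the two forming bonds come in their change of bond order? At the transition state the two forming bonds stand, on average, at 31% of their change in bond order; under 40% counts as early and over 60% as late, so it is early; the per cent of the stretch measures something else, the place on the way.

Do C5-C7 and N8-C1 change together or one after the other? Along the path C5-C7 changes before N8-C1. C5-C7 is half changed at 35% of the stretch of the path in which the bonds change, and N8-C1 is half changed at 69% of that stretch. The path has a single stage.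

C5, C7, N8 and C1 remain the atoms to look at on the other side of the transition state. The point at 99% of the stretch of the path in which the bonds change has an electronic energy at B3LYP-D3(BJ)/def2-SVP in the gas phase of 19.6 kcal/mol below the complex of the two partners, with 1.55 Å for C5-C7 (bond order 0.98), 1.60 Å for N8-C1 (0.84). From the point at 99% of that stretch the energy has 13.1 kcal/mol yet to fall to the minimum at the product end of the path. The step has a reaction energy of -32.7 kcal/mol at B3LYP-D3(BJ)/def2-SVP in the gas phase, in electronic energy, between the minima at the two ends of the path.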